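Take nothing on trust, and start with the ledger in `COC[S@:2](C)=O.FC(F)(F)[C:5](=[O:3])[O:4][OH:7]>>COC[S:2](C)(=O)=[O:7].FC(F)(F)[C:5]([OH:3])=[O:4]`: S2-O7 and H7-O3 have to form, O7-H7 and O7-O4 have to break. Read the left side with care. S2 carries a methyl group, a methoxymethyl group and one oxygen, and all three stay on it on the right side. The peracid holds O7 between H7 and O4, and O4 is joined to C5, which also carries O3 and the trifluoromethyl group. On the right, O7 stands on S2 as its second oxygen, and the former H7 stands on O3. O7 therefore gives up both its neighbours and keeps S2 alone. H7 has to cross from O7 to O3, the other oxygen on C5. As drawn, C5-O3 drops to a single bond and O4-C5 rises to a double bond. So far this is bookkeeping; the drawing gives no height and no sequence.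

As drawn, from left to right, this step is an oxidation of a sulfoxide to a sulfone by a peracid. The barrier is computed for the neutral sulfoxide and the neutral peracid in the gas phase, so it gives no rate, and this step alone does not show how a sulfoxide compares with its sulfide.

Heights need their terms stated: unless something else is named, barriers are counted from the complex of the two partners and given in electronic energy, in the gas phase, at B3LYP-D3(BJ)/def2-SVP. Bond orders are Wiberg bond orders in the IAO basis.

How high is the pass that this step has to cross? The calculation gives an 8.1 kcal/mol barrier in electronic energy above the complex of the two partners at B3LYP-D3(BJ)/def2-SVP in the gas phase. Beside it stands a 15.8 kcal/mol barrier in electronic energy above the complex of the two partners at ωB97M-V/def2-TZVP//B3LYP-D3(BJ)/def2-SVP in the gas phase.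

Now the atoms. Where does the transition state lie? The transition state lies at 21% of the stretch of the path in which the bonds change. And how far is O7 there from S2, O4 and H7? 21% of the way along the stretch of the path in which the bonds change, the electronic energy at B3LYP-D3(BJ)/def2-SVP in the gas phase lies 8.1 kcal/mol above the complex of the two partners; S2-O7 measures 2.26 Å (bond order 0.25), H7-O3 measures 1.84 Å (0.08), O7-H7 measures 0.99 Å (0.77), O7-O4 measures 1.72 Å (0.59). How much of the change in bond order has been made at that point? The four forming and breaking bonds have made 16% of their change in bond order at the transition state, on average: by that measure (under 40% early, over 60% late) it is early; where it lies on the way, in per cent of the stretch, is another measure. Which has come further there, O7-O4 or S2-O7? At the transition state, O7-O4 is further along than S2-O7. And is O7-H7 level with O7-O4? At the transition state, O7-H7 is less advanced than O7-O4.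

Do the bonds change together or one after the other? Along the path O7-O4 changes before S2-O7, and along the path S2-O7 changes before H7-O3. The path runs in one stage. Can O7-H7 and H7-O3 be told apart in time? Along the path H7-O3 and O7-H7 change together. At what place does O7-O4 reach the middle of its change? O7-O4 reaches half of its change at 29% of the stretch of the path in which the bonds change. And S2-O7? S2-O7 reaches half of its change at 50% of that stretch. And the new bond at H7? H7-O3 reaches half of its change at 91% of that stretch.

Where does H7 stand between O7 and O3 further along? 97% of the way along the stretch of the path in which the bonds change, the electronic energy at B3LYP-D3(BJ)/def2-SVP in the gas phase lies 33.9 kcal/mol below the complex of the two partners; S2-O7 measures 1.56 Å (bond order 1.00), H7-O3 measures 1.25 Å (0.55), O7-H7 measures 1.44 Å (0.28), O7-O4 measures 2.44 Å (0.01). From the point at 97% of that stretch the energy has 34.6 kcal/mol yet to fall to the minimum at the product end of the path. The step's balance is a reaction energy that comes to -68.5 kcal/mol in electronic energy between the minima at the two ends of the path at B3LYP-D3(BJ)/def2-SVP in the gas phase. Oxidised sulfur needs a larger basis than def2-SVP. With the geometries unchanged, a better level, ωB97M-V/def2-TZVP, gives this step a reaction energy of -82.7 kcal/mol.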